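`CC(C)(C)[CH:5]=[N+:9]=[N-:8].CO[C:7]#[CH:6]`

How does changing the group on C5 alter the ring closure between a diazo compound and the alkyne `[CH:6]#[C:7]OC`?

Start with the ring of five atoms in which the bonds change: C5, N9, N8, C7 and C6. Here is the reaction of the tert-butyl member as drawn: `CC(C)(C)[CH:5]=[N+:9]=[N-:8].CO[C:7]#[CH:6]>>CO[C:7]1=[CH:6][C@H:5](C(C)(C)C)[N:9]=[N:8]1`. Two new bonds close the ring, C5-C6 and N8-C7. C5-N9 is double in the diazo compound and single in the ring, and C6-C7 is triple in the alkyne and double in the ring.

Now the change. The tert-butyl member starts from `CC(C)(C)[CH:5]=[N+:9]=[N-:8]`, and the methoxycarbonyl member starts from `COC(=O)[CH:5]=[N+:9]=[N-:8]`. The alkyne stays the same. The group that varies sits directly on C5, an atom that gains a bond. That leaves two open questions. What happens to the barrier, and what differs at the transition state?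

Take the barrier. The level is ωB97M-V/def2-TZVP//B3LYP-D3(BJ)/def2-SVP in the gas phase, the energies are given in electronic energy and a barrier is counted from the separated molecules, unless something else is named. The calculation finds that from the methoxycarbonyl member to the tert-butyl member the barrier in electronic energy above the separated molecules at ωB97M-V/def2-TZVP//B3LYP-D3(BJ)/def2-SVP in the gas phase goes down by 4.0 kcal/mol, from 18.9 kcal/mol to 14.9 kcal/mol.

Next come the two transition states. The bond orders are of Wiberg's kind, in the IAO basis and the charges are IAO charges, at B3LYP-D3(BJ)/def2-SVP. In both, the calculation places the saddle point on the path like this: the transition state is early in both members. The two members are about the same in the mean share of their change in bond order that the two forming bonds have made and the charge on C6, all at the transition state.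

Spend your attention on what differs. The group stands on C5, so begin there: what charge does that atom carry? In the calculation, the charge on C5 at the transition state of the methoxycarbonyl member, -0.17 e, is more negative than that at the transition state of the tert-butyl member, -0.12 e. Now go to the other end of the diazo unit, where N8 bonds to C7. For this atom the computed structures show that the charge on N8 at the transition state of the methoxycarbonyl member, -0.05 e, is more positive than that at the transition state of the tert-butyl member, -0.15 e. On the alkyne side, C7 carries a charge of 0.12 e on C7 at the transition state of the methoxycarbonyl member, beside a charge of 0.10 e on C7 at the transition state of the tert-butyl member.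

How evenly do the two new bonds form? Computed for the pair, the synchronicity at the transition state of the tert-butyl member, 0.82, is smaller than that at the transition state of the methoxycarbonyl member, 0.93. Where the step ends, in the closed ring, the reaction energy in electronic energy between the separate, relaxed molecules of the two sides at ωB97M-V/def2-TZVP//B3LYP-D3(BJ)/def2-SVP in the gas phase for the tert-butyl member, -68.7 kcal/mol, is lower than that for the methoxycarbonyl member, -58.5 kcal/mol. A second look at the pair uses the geometry's own level: the barrier in electronic energy above the separated molecules at B3LYP-D3(BJ)/def2-SVP in the gas phase for the methoxycarbonyl member, 15.7 kcal/mol, is higher than that for the tert-butyl member, 10.8 kcal/mol.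

Does the charge on N8 go along with the barrier here?

In this pair the lower barrier in electronic energy above the separated molecules at ωB97M-V/def2-TZVP//B3LYP-D3(BJ)/def2-SVP in the gas phase goes with the more negative charge on N8 at the transition state.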